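Notes on `C[N-:3][N+:2]#[C:5]c1ccccc1.CS[C:8]#[C:7]C>>CS[c:8]1[n:3](C)[n:2][c:5](-c2ccccc2)[c:7]1C`.

The forecaster's first thought on seeing these structures: the sulfur lone pair on C8 should push electron density onto the remote carbon C7. That would make C7 the nucleophilic end of the triple bond and C8 the more electrophilic end.

As drawn, from left to right, this step is a 1,3-dipolar cycloaddition of a nitrile imine to an alkyne.

Partner A is `C[N-:3][N+:2]#[C:5]c1ccccc1`, which bears N2, N3 and C5, and partner B is `C[C:7]#[C:8]SC`, which bears C7 and C8.

Reading the drawing before going further: partner A has a phenyl group on C5 and a methyl group on N3, with a formal negative charge on N3 and a formal positive charge on N2. Partner B has a methylthio group on C8 and a methyl group on C7. Two bonds form, C5-C7 and N3-C8. C5-N2 is drawn triple on the left, and so is C7-C8. On the right, N2, N3, C5, C7 and C8 all stand in one ring. The product's ring is five-membered.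

Back to the forecaster's reasoning. The forecaster reasoned that C5, with its phenyl group, would carry the largest frontier-orbital amplitude of partner A. To the forecaster, N3 was the more electron-rich but less polarizable site. The forecaster concluded that the strongest orbital match would lie between C5 and C7. It expected the C5-C7 distance at the transition state to be the shorter of the two, and it expected the N3-C8 distance to be the longer. The forecaster judged partner A a reactive dipole and partner B a reasonable match for it. A barrier above the prereactive complex should then be low to moderate. The forecaster expected a large release of energy on forming the product ring, and it reasoned that both forming bonds would still be long at an early transition state.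

Now the calculation. Here the level is PBE0-D3(BJ)/def2-TZVP//B3LYP-D3(BJ)/def2-SVP in the gas phase, energies are told in electronic energy and a barrier is measured from the complex of the two partners, save where something else is named. The path runs in one stage, through a saddle point with a single imaginary frequency of 325i cm-1. For the step as a whole the calculation gives a reaction energy of -109.0 kcal/mol at PBE0-D3(BJ)/def2-TZVP//B3LYP-D3(BJ)/def2-SVP in the gas phase, in electronic energy, between the minima at the two ends of the path.

Next, the height of the saddle point. The barrier, counted from the complex of the two partners, rises by 1.1 kcal/mol on the way from the gas phase into the SMD (solvation model based on density) continuum model of acetonitrile, at B3LYP-D3(BJ)/def2-SVP, in electronic energy. The barrier, counted from the complex of the two partners, moves by 0.8 kcal/mol on the way from the gas phase into the SMD (solvation model based on density) continuum model of toluene, at B3LYP-D3(BJ)/def2-SVP, in electronic energy: the two values count as about the same. Back in the gas phase, with the functionals side by side: on the geometries optimised at B3LYP-D3(BJ)/def2-SVP, the saddle point's and those of the minima on both sides, the barrier in electronic energy above the complex of the two partners in the gas phase comes to 9.1 kcal/mol at B3LYP-D3(BJ)/def2-SVP, 11.8 kcal/mol at M06-2X/6-311+G(d,p), 10.9 kcal/mol at ωB97M-V/def2-TZVP, 11.3 kcal/mol at ωB97X-D/def2-SVP and 9.1 kcal/mol at PBE0-D3(BJ)/def2-TZVP. The blind forecast of 11.0 kcal/mol for the barrier in electronic energy above the complex of the two partners at PBE0-D3(BJ)/def2-TZVP//B3LYP-D3(BJ)/def2-SVP in the gas phase proved 1.9 kcal/mol too high, which counts as a hit.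

On to the geometry. The structure at the saddle point has C5-C7 measuring 2.32 Å at the transition state. The forecast of 2.25 Å for C5-C7 proved 0.07 Å too short, which counts as a hit. On the nitrogen side, the optimised structure has N3-C8 measuring 2.42 Å. The forecast of 2.50 Å for N3-C8 proved 0.08 Å too long, which counts as a hit. For scale, the path finishes with C5-C7 measuring 1.43 Å at the product end of the path and N3-C8 measuring 1.37 Å.

Then the electrons. The charges are IAO charges and the bond orders are of Wiberg's kind, in the IAO basis, at B3LYP-D3(BJ)/def2-SVP. On the frontier orbitals of the separate partners, the gap from the HOMO of partner B to the LUMO of partner A at B3LYP-D3(BJ)/def2-SVP, 4.3 eV, is smaller than the gap from the HOMO of partner A to the LUMO of partner B at B3LYP-D3(BJ)/def2-SVP, 6.0 eV. Charge moves across the gap between the two molecules as well: partner A has given up 0.08 e of charge at the transition state, and partner B has taken up 0.08 e of charge at the transition state.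

The motion over the saddle point comes next. Of the stretching of the two forming bonds in the imaginary mode, C5-C7 makes up 67%, and of the stretching of the two forming bonds in the imaginary mode, N3-C8 makes up 33%.

Last question: how far the bonds have come. The saddle point carries a C5-C7 bond order of 0.23 at the transition state and an N3-C8 bond order of 0.18. The two drawn triple bonds stand at a C5-N2 bond order of 2.02 and a C7-C8 bond order of 2.48. C5-C7 has covered 17% of the way to its product bond order, and N3-C8 has covered 15% of the way to its product bond order. On average the two forming bonds stand at 16% of their change in bond order, and the calculation adds a synchronicity of 0.93 at the transition state. The blind forecast that the transition state would be early holds: the saddle point is early.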